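Notes to self on the regiochemistry of `C/[CH:8]=[CH:3]/[CH:5]=[CH:4]/Cl` plus `N#C[C:9]#[CH:1]`. Start with what the drawings show. The diene has four reacting carbons, C8, C3, C5 and C4. A methyl group sits on C8 and a chlorine sits on C4, which means that both ends of the diene carry a substituent and the two inner carbons carry only hydrogen. The alkyne has two reacting carbons: C9 bears the cyano group and C1 bears a hydrogen.

The fork is a matter of which alkyne carbon meets which diene end. On path 2 the new bonds are C8-C9 and C4-C1, giving `C[C@@H:8]1[CH:3]=[CH:5][C@H:4](Cl)[CH:1]=[C:9]1C#N`, with the cyano group next to the methyl-bearing carbon. On path 1 the new bonds are C8-C1 and C4-C9, giving `C[C@@H:8]1[CH:3]=[CH:5][C@H:4](Cl)[C:9](C#N)=[CH:1]1`, with the cyano group next to the chlorine-bearing carbon. Either way a six-membered carbocycle closes. In both drawings C8-C3 and C5-C4 drop to single bonds, C9-C1 drops from a triple to a double bond and C3-C5 rises to a double bond.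

What would one expect from the structures alone? The forecaster pictured a contest between the two end groups of the diene over which one would direct the cyano-bearing carbon to its own side. The forecaster reasoned that a chlorine lone pair conjugated with the diene should polarise it more effectively than a methyl group could. It reasoned further that the bond to the unsubstituted alkyne carbon would form first and would leave partial positive charge on the other diene end, and that a chlorine-bearing carbon should tolerate this charge more readily. The forecaster judged that path 1 would have the lower barrier, and it thought that the margin would be small because the two mild directing groups should oppose each other.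

Convention for the energies: barriers are counted from the separated molecules; unless something else is named they are given in electronic energy, in the gas phase, at ωB97M-V/def2-TZVP//B3LYP-D3(BJ)/def2-SVP. On the ranking, the blind forecast that path 1 would have the lower barrier does not hold: the barrier in electronic energy above the separated molecules at ωB97M-V/def2-TZVP//B3LYP-D3(BJ)/def2-SVP in the gas phase on path 1, 20.3 kcal/mol, is higher than that on path 2, 18.7 kcal/mol. The blind forecast of 1.5 kcal/mol for the gap by which path 1 would lie below the other, both barriers taken in electronic energy above the separated molecules at ωB97M-V/def2-TZVP//B3LYP-D3(BJ)/def2-SVP in the gas phase, came out 3.1 kcal/mol too large.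

Now each saddle point in turn, where the reacting atoms form a ring of six. A word on terms: by bond order is meant the Wiberg bond order in the IAO basis, at B3LYP-D3(BJ)/def2-SVP. The optimised structure has 2.62 Å for C8-C9 and 2.04 Å for C4-C1 at the transition state of path 2. As for progress, C4-C1 has made 41% of its change in bond order, while C8-C9 has made 18% of its change in bond order. In short, at the transition state of path 2, C4-C1 is further along than C8-C9.

Path 1 next. Its saddle point shows 2.08 Å for C8-C1 and 2.58 Å for C4-C9 at the transition state of path 1. There C8-C1 has made 39% of its change in bond order, and C4-C9 has made 18% of its change in bond order. Accordingly, at the transition state of path 1, C4-C9 is less advanced than C8-C1. Worth noting for later: in each case one of the two new bonds runs to C1 and the other to C9, and the drawings tell which diene end each of them reaches. Concerning position along the reaction coordinate, the transition state is early in both paths.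

Where do the products end up? In the calculation, the reaction energy in electronic energy between the separate, relaxed molecules of the two sides at ωB97M-V/def2-TZVP//B3LYP-D3(BJ)/def2-SVP in the gas phase on path 2, -65.6 kcal/mol, and that on path 1, -64.7 kcal/mol, are about the same.

A check at the level of the geometries themselves: the barrier in electronic energy above the separated molecules at B3LYP-D3(BJ)/def2-SVP in the gas phase on path 2, 11.2 kcal/mol, is lower than that on path 1, 13.1 kcal/mol.

Verdict for my summary card: path 2 is favoured over path 1, of the paths computed, and the barrier in electronic energy above the separated molecules at ωB97M-V/def2-TZVP//B3LYP-D3(BJ)/def2-SVP in the gas phase of path 1 lies 1.6 kcal/mol above that of path 2.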